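A forecaster looking at this step gets the drawn structures and the bonds that change, and no number from the calculation. What a chemist at the hood would have on the page is this: `COC(=O)[N-:6][N+:3](C)=[CH2:1].FC(F)[C:8]#[CH:5]>>COC(=O)[N:6]1[N:3](C)[CH2:1][C:8](C(F)F)=[CH:5]1`.

The step drawn here, read from left to right, is a 1,3-dipolar cycloaddition of an azomethine imine to an alkyne.

Partner A is `[CH2:1]=[N+:3](C)[N-:6]C(=O)OC`, which bears C1, N3 and N6, and partner B is `[CH:5]#[C:8]C(F)F`, which bears C5 and C8.

Read the drawing atom by atom. In partner A, N3 carries the methyl group and a double bond to the methylene carbon C1, and N6 carries the ester group and the negative charge. In partner B, C8 carries the difluoromethyl group and a triple bond to the terminal carbon C5. Two bonds form, C1-C8 and N6-C5. C1-N3 drops to a single bond, and C8-C5 ends up as a double bond. The product is a five-membered ring.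

The forecaster reasoned that the ester group on N6 would pull electron density off that nitrogen and leave the dipole steadier and less reactive. It thought the difluoromethyl group on C8 would lower the alkyne's frontier orbitals and pull the barrier down a bit. The forecaster concluded that a stabilized dipole, a mildly activated alkyne and the entropy cost of joining two molecules would fix the height of the barrier.

For the geometry, the forecaster reasoned that terminal C5 would be the more open end and that N6 would carry the largest share of the high-lying filled orbital. It expected N6-C5 to run ahead of C1-C8 at the transition state. The forecaster pictured both distances as still beyond bonding length with the pi systems only partly disrupted, and it concluded that the transition state would be neither early nor late but central.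

Now for the calculation. On the footing of the energies, energies are given in free energy (harmonic, 1 M) at PBE0-D3(BJ)/def2-TZVP//B3LYP-D3(BJ)/def2-SVP in the gas phase and a barrier is counted from the separated molecules, unless something else is named.

The climb to the transition state comes out as a barrier of 14.4 kcal/mol at PBE0-D3(BJ)/def2-TZVP//B3LYP-D3(BJ)/def2-SVP in the gas phase, in free energy (harmonic, 1 M), above the separated molecules. The blind forecast of 23.0 kcal/mol for the barrier in free energy (harmonic, 1 M) above the separated molecules at PBE0-D3(BJ)/def2-TZVP//B3LYP-D3(BJ)/def2-SVP in the gas phase was 8.6 kcal/mol too high.

Over the whole step, the calculation has a -57.7 kcal/mol reaction energy at PBE0-D3(BJ)/def2-TZVP//B3LYP-D3(BJ)/def2-SVP in the gas phase, in free energy (harmonic, 1 M), between the separate, relaxed molecules of the two sides.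

Next, the geometry of the saddle point. Between the two carbons, the optimised structure shows C1-C8 measuring 2.28 Å at the transition state. The forecast of 2.35 Å for C1-C8 was 0.07 Å too long, which counts as a hit.

The bond from nitrogen to the terminal carbon comes out as N6-C5 measuring 2.28 Å. The forecast of 2.15 Å for N6-C5 was 0.13 Å too short, which counts as a hit.

Both become ring bonds, with C1-C8 measuring 1.51 Å at the product end of the path and N6-C5 measuring 1.39 Å.

Lengths tell a chemist only part of the story, so the electrons come next. Bond orders are Wiberg bond orders in the IAO basis and charges are IAO charges, at B3LYP-D3(BJ)/def2-SVP.

The carbon end of the dipole goes from a charge of -0.22 e on C1 at the reactant end of the path to a charge of -0.18 e on C1 at the transition state. The carbon that meets it goes from a charge of -0.09 e on C8 at the reactant end of the path to a charge of -0.13 e on C8 at the transition state.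

How far have the new bonds come at the saddle point? The bond order of C1-C8 at the transition state, 0.28, and that of N6-C5, 0.25, are about the same.

The two old multiple bonds stand at C1-N3 with a bond order of 1.44 at the transition state and C8-C5 with a bond order of 2.54.

Set against the ring, C1-C8 has covered 28% of the way to its product bond order, while N6-C5 has covered 22% of the way to its product bond order. By this measure, the forecast that N6-C5 would run ahead of C1-C8 does not hold.

The two forming bonds have made 25% of their change in bond order on average, and the calculation gives a synchronicity of 0.89 at the transition state.

The blind forecast that the transition state would be central does not hold: the transition state is early. For steps of this kind the more reliable ωB97M-V/def2-TZVP puts the reaction energy about 3 kcal/mol higher than PBE0-D3(BJ)/def2-TZVP does, which would make it about -55 kcal/mol in free energy for this step.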